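Start with the ends of the two molecules. The diene `[CH2:1]=[CH:6]/[CH:2]=[CH:9]/Br` has a bromine on one end, C9, and a bare methylene end at the other, C1. The dienophile `C/[CH:4]=[CH:7]/C=O` has a formyl group on C7 and a methyl group on C4. With labels, one way of joining them is drawn as `Br/[CH:9]=[CH:2]/[CH:6]=[CH2:1].C/[CH:4]=[CH:7]/C=O>>C[C@@H:4]1[C@H:9](Br)[CH:2]=[CH:6][CH2:1][C@H:7]1C=O`.

Two bonds form, and the ends can pair in two ways. In the meta pairing, C1 joins C7 and C9 joins C4. In the ortho pairing, C1 joins C4 and C9 joins C7. Either way the reacting atoms form a ring of six atoms at the transition state. C6-C2 rises to a double bond. C1-C6 drops to a single bond, as do C2-C9 and C7-C4. Each pairing comes in two forms, named after the formyl group: in endo it points towards the diene's two inner carbons, in exo away from them. That makes four paths with four products. The meta products are `C[C@@H]1[C@H](Br)C=CC[C@H]1C=O` for exo and `C[C@H]1[C@H](Br)C=CC[C@@H]1C=O` for endo. The ortho products are `C[C@H]1CC=C[C@@H](Br)[C@@H]1C=O` for exo and `C[C@H]1CC=C[C@H](Br)[C@@H]1C=O` for endo. In the meta products the carbon with the bromine is bonded to the carbon with the methyl group, and in the ortho products it is bonded to the carbon with the formyl group.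

From these structures the forecaster reasoned that bromine would feed electrons into the diene and enrich C1. It also reasoned that the formyl group would leave C4 as the electron-poor end of the dienophile. The forecaster expected that the ortho pairing would suit both partners and that the meta paths would lie above it. Within each pairing it expected that the endo form would lie below the exo form, thanks to overlap between the formyl group and the diene. The forecaster expected that the exo meta path would have neither advantage and would come last.

What follows is electronic energy at ωB97M-V/def2-TZVP on geometries from B3LYP-D3(BJ)/def2-SVP in the gas phase, with each barrier counted from the separated molecules, wherever nothing else is named. The blind forecast that the barriers would rise in the order the endo ortho path, the exo ortho path, the endo meta path and the exo meta path stays open: the calculation does not settle it: in rising order of the barrier in electronic energy above the separated molecules at ωB97M-V/def2-TZVP//B3LYP-D3(BJ)/def2-SVP in the gas phase: the endo ortho path, 18.5 kcal/mol, and the exo meta path, 18.8 kcal/mol, and the exo ortho path, 18.9 kcal/mol, and the endo meta path, 19.4 kcal/mol, about the same.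

The barrier in electronic energy above the separated molecules at ωB97M-V/def2-TZVP//B3LYP-D3(BJ)/def2-SVP in the gas phase of the endo ortho path and that of the exo meta path lie 0.3 kcal/mol apart, which counts as about the same. The endo ortho path and the exo meta path lie too close to name a winner. Beside that pair, the barrier in electronic energy above the separated molecules at ωB97M-V/def2-TZVP//B3LYP-D3(BJ)/def2-SVP in the gas phase of the exo ortho path and that of the endo ortho path lie 0.4 kcal/mol apart, which counts as about the same. Likewise, the barrier in electronic energy above the separated molecules at ωB97M-V/def2-TZVP//B3LYP-D3(BJ)/def2-SVP in the gas phase of the endo meta path and that of the endo ortho path lie 0.9 kcal/mol apart, which counts as about the same. Over the four paths the calculation has a range of 0.9 kcal/mol between the lowest and the highest value of the barrier in electronic energy above the separated molecules at ωB97M-V/def2-TZVP//B3LYP-D3(BJ)/def2-SVP in the gas phase in the series.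

Next come the bonds and atoms at the saddle points, and here the charges are IAO charges and the bond orders are of Wiberg's kind, in the IAO basis, at B3LYP-D3(BJ)/def2-SVP. The transition state is early in all four paths. For the meta pairing, C1-C7 has made 30% of its change in bond order at the transition state of the exo meta path, and C9-C4 has made 42% of its change in bond order. The other meta structure has the same two new bonds: C1-C7 has made 29% of its change in bond order at the transition state of the endo meta path, and C9-C4 has made 42% of its change in bond order.

The ortho pairing has its own two bonds to follow. Here C1-C4 has made 49% of its change in bond order at the transition state of the endo ortho path, and C9-C7 has made 22% of its change in bond order. C1-C4 is further along than C9-C7 at the transition state of the endo ortho path. In the exo form, C1-C4 has made 47% of its change in bond order at the transition state of the exo ortho path, and C9-C7 has made 25% of its change in bond order. The comparison there comes out like this: at the transition state of the exo ortho path, C1-C4 is further along than C9-C7.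

Now the charges on C7 and C4, the two dienophile carbons. The exo meta structure carries -0.20 e on C7 at the transition state of the exo meta path and -0.07 e on C4. The endo meta structure carries -0.19 e on C7 at the transition state of the endo meta path and -0.08 e on C4. The exo ortho structure carries -0.21 e on C7 at the transition state of the exo ortho path and -0.07 e on C4. The endo ortho structure carries -0.20 e on C7 at the transition state of the endo ortho path and -0.08 e on C4.

A second set of barriers comes from the calculation that supplied the geometries. That set contains a barrier on the exo meta path of 12.1 kcal/mol in electronic energy above the separated molecules at B3LYP-D3(BJ)/def2-SVP in the gas phase. It also holds a barrier on the endo meta path of 12.8 kcal/mol in electronic energy above the separated molecules at B3LYP-D3(BJ)/def2-SVP in the gas phase. Alongside stands a barrier on the exo ortho path of 11.7 kcal/mol in electronic energy above the separated molecules at B3LYP-D3(BJ)/def2-SVP in the gas phase. The fourth entry is a barrier on the endo ortho path of 11.5 kcal/mol in electronic energy above the separated molecules at B3LYP-D3(BJ)/def2-SVP in the gas phase.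

Now the reaction energies. In rising order of the reaction energy in electronic energy between the separate, relaxed molecules of the two sides at ωB97M-V/def2-TZVP//B3LYP-D3(BJ)/def2-SVP in the gas phase: the endo meta path, -44.0 kcal/mol, and the exo meta path, -43.8 kcal/mol, about the same; the endo ortho path, -42.6 kcal/mol, and the exo ortho path, -42.2 kcal/mol, about the same.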